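What exactly has to happen to the bonds in `C=[C:5]1[O:6][C:2](=O)[C@:9]1(C)c1ccccn1>>C=[C:5]=[O:6].C[C:9](c1ccccn1)=[C:2]=O`?

Two bonds have to break, C9-C5 and C2-O6, and the one reactant comes apart into two molecules. As drawn, from left to right, this step is a [2+2] cycloreversion of a 4-alkylidene beta-lactone to two ketenes.

Start on the left side. The reactant `C=[C:5]1[O:6][C:2](=O)[C@:9]1(C)c1ccccn1` is a lactone with a ring of four atoms. Its ring runs from C5 to O6, from O6 to C2, from C2 to C9, and from C9 back to C5. Outside the ring, C5 carries a methylene group on a double bond, and C2 carries the carbonyl oxygen. C9 carries a methyl group and a pyridyl group, joined through the ring carbon next to the pyridine nitrogen, and C9 is the stereocentre of the drawing.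

Now the right side. The parent ketene `C=[C:5]=[O:6]` is built from the methylene carbon, C5 and O6, with C5 double-bonded to each of its two neighbours. The substituted ketene `C[C:9](=[C:2]=O)c1ccccn1` is built from C9, C2 and the carbonyl oxygen. No pair of atoms that stood apart in the reactant gets a bond. What is new lies in two bonds already present: O6-C5 rises to a double bond, and C9-C2 rises to a double bond. C9 has three neighbours on the product side, and its stereocentre is gone.

By reaction energy is meant the difference between the separate, relaxed molecules of the two sides; the energies are electronic, in the gas phase; one set of geometries, optimised at B3LYP-D3(BJ)/def2-SVP, serves both levels.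

For this step the calculation gives a reaction energy of 24.7 kcal/mol at B3LYP-D3(BJ)/def2-SVP and of 18.3 kcal/mol at B3LYP-D3(BJ)/def2-TZVP, a shift of -6.4 kcal/mol.

Over 54 counted steps of this class, shifts run from -7.4 kcal/mol to -6.0 kcal/mol in eight cases of ten, with a median of -6.3 kcal/mol; this step is among those counted and lies inside that span.

As to a further step of the class, the class's rule gives that step's reaction energy at B3LYP-D3(BJ)/def2-TZVP as the one at B3LYP-D3(BJ)/def2-SVP less 6.3 kcal/mol, give or take 1.1 kcal/mol (how far that span reaches from its median); what the margin covers is the shift's spread among the counted steps, not the error of either level.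

For this step the rule yields 24.7 kcal/mol less 6.3 kcal/mol, that is 18.4 kcal/mol, where B3LYP-D3(BJ)/def2-TZVP gives 18.3 kcal/mol, a gap of 0.1 kcal/mol, inside the margin. On the same geometries the more reliable ωB97M-V/def2-TZVP gives this step a reaction energy of +26.1 kcal/mol.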